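Start with what is drawn. The reactant `N#Cc1cccc(/[CH:1]=[CH:7]/[CH:8]=[CH:9]\[CH:5]=[CH2:2])c1` is an open chain of six carbons holding three double bonds, hung on a benzene ring. C1 is the chain end that carries the aryl group, and that aryl ring has a cyano group meta to the chain. The other chain end, C2, is a plain methylene end with nothing on it but hydrogen. The middle double bond, C9-C8, is drawn cis, and the one next to the aryl ring is drawn trans.

The product `N#Cc1cccc([C@H:1]2[CH2:2][CH:5]=[CH:9][CH:8]=[CH:7]2)c1` is a six-membered ring. The new bond C2-C1 forms between the two chain ends. C2-C5 drops to a single bond, and so do C9-C8 and C7-C1. C5-C9 rises to a double bond, as does C8-C7. C1 ends up as a stereocentre that still bears the aryl group, and C2 stays a methylene carbon, now inside the ring. The cyano group takes no part in any of these changes.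

How high is the barrier to this ring closure, and how does the number depend on the level chosen for the energy? One convention comes ahead of any energy: the level is B3LYP-D3(BJ)/def2-SVP in the gas phase and the energies are given in electronic energy, unless something else is named; a barrier is counted from the reactant at its lowest located minimum. The other levels are single-point energies on those optimised structures.

The shifts come before the barriers, one level after another. To begin, set against B3LYP-D3(BJ)/def2-SVP, B3LYP-D3(BJ)/def2-TZVP//B3LYP-D3(BJ)/def2-SVP moves the barrier, counted from the reactant at its lowest located minimum, by 0.5 kcal/mol, which counts as about the same, both in electronic energy in the gas phase. Turning to the next level, set against B3LYP-D3(BJ)/def2-SVP, PBE0-D3(BJ)/def2-SVP//B3LYP-D3(BJ)/def2-SVP lowers the barrier, counted from the reactant at its lowest located minimum, by 1.4 kcal/mol, both in electronic energy in the gas phase. Going on, set against B3LYP-D3(BJ)/def2-SVP, PBE0-D3(BJ)/def2-TZVP//B3LYP-D3(BJ)/def2-SVP moves the barrier, counted from the reactant at its lowest located minimum, by 1.0 kcal/mol, which counts as about the same, both in electronic energy in the gas phase. Two levels remain. For one of them, set against B3LYP-D3(BJ)/def2-SVP, ωB97M-V/def2-TZVP//B3LYP-D3(BJ)/def2-SVP raises the barrier, counted from the reactant at its lowest located minimum, by 1.2 kcal/mol, both in electronic energy in the gas phase. For the other, set against B3LYP-D3(BJ)/def2-SVP, ωB97X-D/def2-TZVP//B3LYP-D3(BJ)/def2-SVP raises the barrier, counted from the reactant at its lowest located minimum, by 1.8 kcal/mol, both in electronic energy in the gas phase.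

What are the barriers themselves? In the same order of levels, with the saddle point and the minima on both sides kept as optimised at B3LYP-D3(BJ)/def2-SVP, the barrier in electronic energy above the reactant at its lowest located minimum in the gas phase comes to 27.9 kcal/mol at B3LYP-D3(BJ)/def2-SVP, 28.4 kcal/mol at B3LYP-D3(BJ)/def2-TZVP, 26.5 kcal/mol at PBE0-D3(BJ)/def2-SVP, 26.9 kcal/mol at PBE0-D3(BJ)/def2-TZVP, 29.1 kcal/mol at ωB97M-V/def2-TZVP and 29.7 kcal/mol at ωB97X-D/def2-TZVP.

And what does the ring closure give back once the product has relaxed? The geometry's own level has a reaction energy of -10.8 kcal/mol in electronic energy between the separate, relaxed molecules of the two sides at B3LYP-D3(BJ)/def2-SVP in the gas phase. The single point beside it comes out as a reaction energy of -8.0 kcal/mol in electronic energy between the separate, relaxed molecules of the two sides at B3LYP-D3(BJ)/def2-TZVP//B3LYP-D3(BJ)/def2-SVP in the gas phase. After that the calculation finds a reaction energy of -16.6 kcal/mol in electronic energy between the separate, relaxed molecules of the two sides at PBE0-D3(BJ)/def2-SVP//B3LYP-D3(BJ)/def2-SVP in the gas phase. Its companion value is a reaction energy of -14.2 kcal/mol in electronic energy between the separate, relaxed molecules of the two sides at PBE0-D3(BJ)/def2-TZVP//B3LYP-D3(BJ)/def2-SVP in the gas phase. Then comes a reaction energy of -16.3 kcal/mol in electronic energy between the separate, relaxed molecules of the two sides at ωB97M-V/def2-TZVP//B3LYP-D3(BJ)/def2-SVP in the gas phase. The remaining entry is a reaction energy of -14.9 kcal/mol in electronic energy between the separate, relaxed molecules of the two sides at ωB97X-D/def2-TZVP//B3LYP-D3(BJ)/def2-SVP in the gas phase.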